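In `COC(=O)[C:7]1=[C:6](C(=O)C(F)(F)F)[C@@H:4]2O[C@H:8]1[CH:2]=[CH:3]2>>COC(=O)[c:7]1[c:6](C(=O)C(F)(F)F)[cH:4]o[cH:8]1.[CH:3]#[CH:2]` the bonds that have to be broken are C4-C3 and C8-C2, and no bond forms between atoms that are unbonded in the reactant. As drawn, from left to right, this step is a retro-Diels-Alder loss of an alkyne from a 7-oxanorbornadiene to a furan.

The reactant, `COC(=O)[C:7]1=[C:6](C(=O)C(F)(F)F)[C@H:4]2[CH:3]=[CH:2][C@@H:8]1O2`, is a bicycle with C4 and C8 as its bridgeheads. Three bridges join these two atoms: a single oxygen atom, the doubly bonded carbon pair C6 and C7, and the doubly bonded carbon pair C2 and C3. The six carbon atoms C4, C6, C7, C8, C2 and C3 make up a six-membered ring, and the oxygen bridge spans it to give two five-membered rings. Each bridgehead carries one hydrogen atom, and both are drawn as stereocentres.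

The substituents all stand on one bridge. C6 bears a trifluoroacetyl group, a ketone carbonyl with a trifluoromethyl group on its far side, and C7 bears a methyl ester group. C6 is bonded to C4, and C7 is bonded to C8, so each breaking bond starts at a bridgehead with a substituted alkene carbon as its neighbour. The other bridge is bare: C2 and C3 carry one hydrogen atom each and no other group.

Cutting C4-C3 and C8-C2 takes the bare bridge out of the bicycle. C2 and C3 leave as acetylene, `[CH:3]#[CH:2]`, and C2-C3 rises to a triple bond. The five-membered ring of the oxygen atom with C4, C6, C7 and C8 stays behind and becomes the furan `COC(=O)[c:7]1[cH:8]o[cH:4][c:6]1C(=O)C(F)(F)F`. In that ring C4-C6 rises to a double bond, C7-C8 rises to a double bond, and C6-C7 drops to a single bond. The oxygen atom stays bonded to C4 and C8, which keep their hydrogen atoms and are stereocentres no longer. The trifluoroacetyl group stays on C6 and the methyl ester group on C7, on neighbouring ring carbons of the furan. One molecule thus gives two.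

What remains to be asked is how far C4-C3 and C8-C2 have come at the saddle point of this step.

How far a bond has come means the share that it has made of its change in Wiberg bond order between the path's two ends; energies are electronic, at B3LYP-D3(BJ)/def2-SVP, in the gas phase, counted from the minimum at the reactant end of the path. 36.0 kcal/mol up to the saddle point, +9.5 kcal/mol from end to end of the path. The saddle point in numbers: C4-C3 2.08 Å (bond order 0.43) and C8-C2 2.20 Å (bond order 0.36). At the saddle point the two breaking bonds have come 59% of their way on the mean; its class, 90 steps computed alike, has a median of 60%, with eight of ten from 59% to 62%: this step lies at the lower edge of that span. Cut in two at their median reaction energy, +11.2 kcal/mol, these steps part so: the less uphill half has its saddle points at a median of 60%, the other half at 61%: in this class the two halves do not part clearly; this step is of the less uphill half. Its class beside two others computed alike, in the order of their median reaction energies; each gives that median and the median of how far the bonds have come at the saddle points: 46 steps of the kind a 1,3-dipolar cycloaddition of a nitrile ylide to an alkyne: -91.5 kcal/mol, 16%; 43 steps of the kind a 4 pi electrocyclic ring closure of a pentadienyl cation: -19.5 kcal/mol, 29%; this step's own class, 90 steps: +11.2 kcal/mol, 60%.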